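`O=C1CC[N+:4](=[CH2:5])[N-:2]1.C[CH:7]=[CH2:9]>>C[C@@H:7]1[N:2]2C(=O)CC[N:4]2[CH2:5][CH2:9]1`

`O=C1CC[N+:4](=[CH2:5])[N-:2]1.O=C(C(F)(F)F)[CH:7]=[CH2:9]>>O=C1CC[N:4]2[CH2:5][CH2:9][C@H:7](C(=O)C(F)(F)F)[N:2]12`

The pair shown is made of two reactions of a single class: each time, from left to right as drawn, a 1,3-dipolar cycloaddition of an azomethine imine to an alkene.

The single change between the two structures is the group on C7: a methyl group in the methyl member, a trifluoroacetyl group in the trifluoroacetyl member. On the left-hand side of each reaction stand two separate molecules. One is the five-membered ring that holds N2, N4, a carbonyl carbon and two methylene carbons; N4 carries a positive formal charge and a double bond to the outer methylene carbon C5, and N2 carries a negative formal charge. The other is the alkene, with C7 double-bonded to the terminal carbon C9. On the right-hand side of each reaction stands one molecule. It has two bonds that the left-hand side lacks: C5-C9 and N2-C7. C5-N4 drops to a single bond, C9-C7 drops to a single bond, and the formal charges on N2 and N4 are gone. The new bonds close a second five-membered ring of N2, N4, C5, C9 and C7, which shares N2 and N4 with the original ring. The changed group sits directly on C7, an atom whose bonds change: on the left-hand side on the alkene carbon, on the right-hand side on the ring carbon bonded to N2 and C9. In the trifluoroacetyl member the carbonyl carbon of the group is the atom bonded to C7, and the oxygen and the trifluoromethyl group lie one bond beyond it.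

Reactants and products keep their gas-phase structures, and the solvent model is applied to these in a single-point calculation; two reaction energies within 1.0 kcal/mol of each other are too close to call; otherwise the more negative one is named as the lower; only the medium changes; the reaction energies stay electronic and at B3LYP-D3(BJ)/def2-SVP; for both members the reaction energy is taken between the separate, relaxed molecules of the two sides, right-hand side less left-hand side.

In the gas phase the reaction energy of the methyl member is -44.6 kcal/mol and that of the trifluoroacetyl member -41.3 kcal/mol; the two differ by 3.3 kcal/mol, with the methyl member the lower.

The reaction energies in a conductor-like polarizable continuum model of toluene are -41.2 kcal/mol (the methyl member) and -37.4 kcal/mol (the trifluoroacetyl member); the methyl member's reaction energy is the lower of the two, by 3.8 kcal/mol.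

The trifluoroacetyl member's reaction energy less the methyl member's equals the energy of an exchange on paper, in which the trifluoroacetyl member's reaction runs forwards and the methyl member's backwards.

As the medium changes, the methyl member's reaction energy shifts by +3.4 kcal/mol, the trifluoroacetyl member's by +3.9 kcal/mol: the difference goes from +3.3 kcal/mol to +3.8 kcal/mol, a change of 0.5 kcal/mol.

From 303 reactions of this class 288 pairs were formed and counted: the median shift of a reaction energy is 2.9 kcal/mol in size, the median change of a difference 0.4 kcal/mol; eight in ten differences change by 0.8 kcal/mol or less; a lower member can be named in the gas phase in 200 pairs: in the conductor-like model of toluene the same member is lower in 184, the other in none, and the call is too close in 16; the pairs counted for the class include this pair.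

For a pair of the class that was not counted, estimate the difference in the conductor-like model of toluene by the one in the gas phase; eight times out of ten the two lie within 0.8 kcal/mol; of the 200 ranked pairs the ranking survives in 184; one reaction energy alone shifts by 2.9 kcal/mol in the median, at least double the 0.4 kcal/mol of a difference; the accuracy of the continuum model is not what these counts test.

In this pair the difference changes by 0.5 kcal/mol, within the rule's 0.8 kcal/mol; the ranking is the same both times: the methyl member lies lower in the gas phase and in the conductor-like model of toluene.

How often such an estimate holds was counted on some computed cases of the class; for further cases it may hold less often.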